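The drawn structures come first: `c1c(C(Nc2ccc3[nH]c(C(=O)OC)cc(=O)c3c2)=O)ccc(c1)-[c:7]1[n:3][n:5][c:9]([n:6][n:1]1)C.CO[CH:2]=[CH2:11]>>[C@H:2]1([CH2:11][C@:7]2([N:3]=[N:5][C@@:9]1([N:6]=[N:1]2)C)c1ccc(C(Nc2ccc3c(c(cc(C(OC)=O)[nH]3)=O)c2)=O)cc1)OC`. The substrate carries a six-membered ring of four nitrogens and two carbons. In that ring C7 carries the aryl group and C9 carries the methyl group, and the two sit opposite each other. In the methyl vinyl ether, C2 bears the methoxy group and C11 is the methylene end. On the right of the arrow, C7-C11 and C9-C2 are new bonds, C11-C2 turns into a single bond, and N1-N6 and N5-N3 each rise to a double bond, bridging C7 and C9. As drawn, the step is a cycloaddition of an alkene to a tetrazine, as far as the bicycle that still holds nitrogen.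

What can be known before any calculation? The forecaster had the drawings, the bonds that change, the method and the questions, but no number. The forecaster pictured an electron-poor ring taking up electrons from an electron-rich enol ether. The forecaster reasoned that the methoxy group pushed density onto C11 and made it the nucleophilic end of the alkene. It expected C11 to attack C7 and the C7-C11 bond to be clearly more advanced at the transition state. The forecaster thought that positive charge would build on C2 next to the oxygen, and that C9-C2 would stay markedly longer. On the height of the barrier, the forecaster reasoned that methyl and aryl were weak acceptors and left the ring only moderately activated, though it was mistaken about methyl, which is a weak donor. The forecaster judged the enol ether a decent but unremarkable partner. It argued that disrupting the ring would cost some energy, and that the new sigma bonds would repay it early. The forecaster reasoned that the attraction lost by the bound partners would raise the figure further.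

All of that is reasoning, and a sceptic wants numbers. Energies and coordinates are those of a neural network potential, OrbMol v2. The potential imitates ωB97M-V with def2-TZVPD. Energies and geometries both carry a correction from a small network taught on like steps at the potential's target DFT level. For the energies, values are gas-phase electronic energy, measured from the two partners' complex. Does the bicycle lie below the reactants at all? The calculation answers with a -10.1 kcal/mol reaction energy, from start to end of the path. And how high is the climb? The step has a barrier that comes to 22.2 kcal/mol. The blind forecast of 15.0 kcal/mol for the barrier came out 7.2 kcal/mol too low. The start is one located arrangement of the partners, in one conformer, which need not be the lowest.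

An energy says nothing about the shape of the saddle point, so the bonds need asking one by one. The charges and the Wiberg bond orders are those of GFN2-xTB. What do the two new contacts look like there? The computed structure shows a C7-C11 bond order of 0.41 at the saddle and a C9-C2 bond order of 0.26. What of the alkene? Its central bond shows a C11-C2 bond order of 1.43. Around C7, the saddle point has a C7-N1 bond order of 1.19 and a C7-N3 bond order of 1.17. Around C9, the same structure has an N6-C9 bond order of 1.24 and a C9-N5 bond order of 1.24. The two nitrogen pairs show an N1-N6 bond order of 1.54 and an N5-N3 bond order of 1.56.

Distances remain, and they need a yardstick. The product supplies one, with a C7-C11 distance of 1.55 Å at the end of the path and a C9-C2 distance of 1.56 Å at the product end of the path. Now the saddle point itself: on the aryl side it has a C7-C11 separation of 2.00 Å at the saddle. The forecast of 2.10 Å for C7-C11 lay 0.10 Å too long. On the methyl side it has a C9-C2 length of 2.20 Å at the transition state. The guess of 2.42 Å for C9-C2 ended up 0.22 Å too long.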